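The reaction as drawn, `Cl[C:8]#[N+:9][N-:4]c1ccccc1.CC[C:5]#[CH:3]>>CC[c:5]1[n:4](-c2ccccc2)[n:9][c:8](Cl)[cH:3]1`, places a chlorine atom on C8, a phenyl group on N4 and an ethyl group on C5, while C3 carries a hydrogen atom. The first molecule is a chain of three reacting atoms: C8 is triple-bonded to N9, N9 has a formal positive charge, and N4, singly bonded to N9, has a formal negative charge. N9 bears no substituent. The second molecule is a hydrocarbon of four carbons, with its triple bond between C5 and C3 at the end of the chain. Two bonds form, each joining an end of the three-atom chain to one carbon of the triple bond: C8-C3 forms at the carbon that carries the hydrogen atom, and N4-C5 forms at the carbon that carries the ethyl group. No bond between these atoms breaks. C8-N9 and C3-C5, both triple as drawn, become bonds of the new ring. That ring has five atoms, C8, N9, N4, C5 and C3, and the product carries no formal charge.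

The numbers of 30 reactions of our own computing, each, as drawn, a 1,3-dipolar cycloaddition of a nitrile imine to an alkyne, stand together on a card (a summary in numbers, counted over reactions of one class) of this reaction's class; they all pair a nitrile imine with a terminal alkyne; the card takes, of each reaction, the path that bonds the substituted carbon of the alkyne to the nitrogen end of the dipole. Electronic energies throughout, at ωB97M-V/def2-TZVP//B3LYP-D3(BJ)/def2-SVP in the gas phase; barriers are measured from the separated molecules. The barriers on the card centre on a median of 6.0 kcal/mol and, for eight of ten, stay between 1.4 kcal/mol and 8.8 kcal/mol. For a member left out, the estimate by the others' median lies 2.5 kcal/mol from its calculated barrier on the mean; it comes within two kcal/mol for 47% of the members. Without this reaction in the count the card's median, its estimate, is 6.0 kcal/mol. 4.8 kcal/mol is the barrier from this reaction's own calculation. This barrier lies inside the span in which eight of ten of the card's barriers lie. At 1.2 kcal/mol too high, the estimate's miss is smaller than the card's mean error of 2.5 kcal/mol. At the saddle point, for C8-C3 eight of ten of the card's reactions have 2.24 Å to 2.35 Å, the card estimates 2.29 Å, and the calculation gives 2.35 Å; for N4-C5 eight of ten of the card's reactions have 2.45 Å to 2.70 Å, the card estimates 2.61 Å, and the calculation gives 2.64 Å.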